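`[BH3-:8][NH3+:1].CC(C)OC[C:3](C)=[O:6]`

The carbonyl carbon C3 of the ketone `CC(C)OC[C:3](C)=[O:6]` bears a methyl group and a methylene group, and that methylene group carries the ether oxygen of an isopropoxy group; the partner `[BH3-:8][NH3+:1]` is ammonia borane, with three hydrogens on the boron B8, among them H8, and three on the nitrogen N1, among them H1. The step as drawn is `[BH3-:8][NH3+:1].CC(C)OC[C:3](C)=[O:6]>>[BH2:8][NH2:1].CC(C)OC[C@@H:3](C)[OH:6]`. As drawn, from left to right, this step is a transfer of two hydrogens from an amine borane to a carbonyl group. On the left, N1 carries a formal positive charge and B8 a formal negative charge, and these two atoms are bonded to each other. The link between C3 and O6 is drawn double, and O6 bears no hydrogen. H1 passes from N1 to O6: the H1-N1 bond breaks and the H1-O6 bond forms. H8 passes from B8 to C3: the B8-H8 bond breaks and the H8-C3 bond forms. C3-O6 drops to a single bond. On the right stand two neutral molecules. One is the aminoborane `[BH2:8][NH2:1]`, with two hydrogens on B8 and two on N1. The other is the alcohol `CC(C)OC[C@@H:3](C)[OH:6]`, whose hydroxyl group is O6 with the former H1. C3 there bears four different groups, namely the methyl group, the methylene group, the former H8 and O6, and the drawing fixes one configuration at this centre. By reaction energy is meant the difference between the separate, relaxed molecules of the two sides; one set of geometries, optimised at B3LYP-D3(BJ)/def2-SVP, serves both levels; the energies are electronic, in the gas phase. This step's reaction energy is -25.5 kcal/mol at M06-2X/def2-TZVP and -23.2 kcal/mol at ωB97M-V/def2-TZVP: the reaction energy shifts by +2.3 kcal/mol. In this class, with 296 steps counted, the median shift is +2.3 kcal/mol and eight of ten fall between +2.0 kcal/mol and +2.7 kcal/mol; this step is among those counted and lies inside that span. For a further step in this class, the estimate of the reaction energy at ωB97M-V/def2-TZVP is the value at M06-2X/def2-TZVP plus 2.3 kcal/mol, give or take 0.4 kcal/mol, as far as that span reaches from the median; that margin is on the change of level alone. On this step -25.5 kcal/mol plus 2.3 kcal/mol gives -23.2 kcal/mol, which is the value computed at ωB97M-V/def2-TZVP to the tenth.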